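The question is which bonds change in `C[C:6]#[N+:2][O-:4].CN(c1ccccc1)[C:1]#[N:9]>>CN(c1ccccc1)[c:1]1[o:4][n:2][c:6](C)[n:9]1`, and where the computed barrier of this step stands within its class.

As drawn, from left to right, this step is a 1,3-dipolar cycloaddition of a nitrile oxide to a cyano group.

The bonds to be made are C6-N9 and O4-C1, and the two drawn triple bonds, C6-N2 and N9-C1, each drop to a double bond in the Kekulé form of the product. In the nitrile oxide, C6 carries a methyl group and is triply bonded to N2, which bears the formal positive charge; N2 is singly bonded to O4, which bears the formal negative charge. The other molecule is a cyanamide: C1 is triply bonded to N9 and singly bonded to an amine nitrogen that also carries a methyl group and a phenyl ring. C6 and O4 are the two ends of the three-atom chain, and they add across C1 and N9, with C6 taking N9 and O4 taking C1. The product is an oxadiazole, a five-membered ring of O4, N2, C6, N9 and C1 that carries no formal charge.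

Each barrier stands above the separated molecules; all barriers rest on electronic energies from B3LYP-D3(BJ)/def2-SVP; nothing was optimised in a solvent model: the gas-phase geometries are kept, and the energy in such a model is computed on them as they are. For this step the calculation gives a barrier of 8.6 kcal/mol in the gas phase and of 14.1 kcal/mol in a conductor-like polarizable continuum model of acetonitrile; that makes a shift of +5.5 kcal/mol. Across the 66 steps counted in this class, the shifts centre on a median of +3.7 kcal/mol, with eight of ten inside +2.7 kcal/mol to +5.1 kcal/mol; this step belongs to those counted and lies above that span. With a further step of the class in view, the barrier in the gas phase plus 3.7 kcal/mol serves as the estimate of the one in the conductor-like model of acetonitrile; the margin that goes with the estimate is 1.4 kcal/mol, the farthest that the span runs from its median; what the margin covers is the shift's spread among the counted steps, not a model's error. With this step's own numbers the rule reads 8.6 kcal/mol plus 3.7 kcal/mol, or 12.3 kcal/mol; the barrier computed in the conductor-like model of acetonitrile is 14.1 kcal/mol; the gap, 1.8 kcal/mol, lies outside the margin; had nothing been added, 5.5 kcal/mol would lie between the two.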